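The bonds to be made and broken stand in `Br[C:7]([CH:4]=[CH2:5])=[CH2:1].CC(C)(C)[C:6](c1ccccc1)=[S:9]>>CC(C)(C)[C@:6]1(c2ccccc2)[CH2:1][C:7](Br)=[CH:4][CH2:5][S:9]1`: C1-C6 and C5-S9 form as new bonds, C6-S9, C1-C7 and C4-C5 each drop to a single bond, and C7-C4 rises to a double bond. As drawn, from left to right, this step is a hetero-Diels-Alder reaction of a diene with a thiocarbonyl compound. The left side holds two molecules. One is a butadiene bearing a single bromine, its four carbons in the chain order C1, C7, C4, C5, with a double bond drawn at each end of that chain. The other is a thioketone, in which C6 is doubly bonded to the sulfur S9. The right side holds one molecule, a ring of six atoms in the order S9, C6, C1, C7, C4, C5: five carbons and one sulfur. No pair of atoms bonded on the left comes apart on the right. Each new bond links one end of the diene to one atom of the thiocarbonyl group. C1 and C5 are methylene ends; C1 stands next to C7 and joins the carbon C6, whereas C5, separated from C7 by C4, joins the sulfur. Bromine sits on C7, an inner carbon of the diene. At C6 sit a tert-butyl group and a phenyl ring, and these two groups, with C1 and S9, make C6 a stereocentre in the product, drawn as a single enantiomer. Everything here is at B3LYP-D3(BJ)/def2-SVP in the gas phase, the geometries and harmonic frequencies too; throughout this class two molecules become one; a reaction energy here is the product side's energy less the reactant side's, taken between the separate, relaxed molecules of the two sides. The correction of this step is +4.2 kcal/mol: its reaction energy is -38.4 kcal/mol in electronic energy and -34.2 kcal/mol with zero-point energy. Every vibration keeps some energy even at absolute zero, its zero-point energy, and the correction is the change of that energy; one molecule made from two has more vibrations than the two had together. Leaving the class aside and counting all 30,156 computed steps in which two molecules become one, none larger than 28 non-hydrogen atoms, the median of the corrections is +4.5 kcal/mol and four in five fall between +3.4 kcal/mol and +5.6 kcal/mol; for a similar step of a class not counted here the rule by the count of molecules says: add 4.5 kcal/mol to its electronic reaction energy; margin 1.1 kcal/mol. That count is mostly of cycloadditions, though, and a whole class of any kind can lie outside its margin. In this one class 160 steps are counted: median correction +3.9 kcal/mol, four fifths of them between +3.1 kcal/mol and +4.7 kcal/mol; this step's own correction lies inside that range. The reaction energy with zero-point energy of a further step of this class is estimated as its electronic reaction energy plus 3.9 kcal/mol, the margin being 0.8 kcal/mol (how far that range reaches from its median: at least four in five of the counted steps stay within that margin); neither margin says how accurate a reaction energy is at this level: each measures the spread of the correction. For this step the count of molecules alone leads to -33.9 kcal/mol, the calculation to -34.2 kcal/mol: a gap of 0.3 kcal/mol, inside the count's margin of 1.1 kcal/mol. With the class known, -38.4 kcal/mol plus 3.9 kcal/mol comes to -34.5 kcal/mol, which leaves 0.3 kcal/mol to the computed -34.2 kcal/mol, inside the class's margin of 0.8 kcal/mol; of the two rules neither lands nearer.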